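In the step `C[Si](C)(C)[C:7]([CH:8]=[CH2:2])=[CH2:3].FC(F)[CH:9]=[O:4]>>C[Si](C)(C)[C:7]1=[CH:8][CH2:2][C@H:9](C(F)F)[O:4][CH2:3]1`, a trimethylsilyl group sits on C7, which is bonded to the methylene end C3 and to C8, and C8 carries the other methylene end C2. The aldehyde carbon C9 bears a difluoromethyl group and is double-bonded to O4. The new bonds C2-C9 and C3-O4 close a six-membered ring. C8-C7 rises to a double bond, while C2-C8, C7-C3 and C9-O4 each drop to a single bond. As drawn, from left to right, this step is a hetero-Diels-Alder reaction of a diene with a heterodienophile.

From the structures one would expect the difluoromethyl group to pull density from C9 and to lower the energy of the accepting orbital. The forecaster reasoned that this aldehyde and a simple acyclic diene should face a lower barrier than an unactivated carbonyl. It judged that the step should be clearly downhill, with two sigma bonds formed at the cost of one diene pi bond and the carbonyl pi bond. It reasoned that the strong carbonyl pi bond should keep that release below the one of an all-carbon cycloaddition.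

What follows is electronic energy at ωB97M-V/def2-TZVP on geometries from B3LYP-D3(BJ)/def2-SVP in the gas phase, with each barrier counted from the separated molecules, wherever nothing else is named. In the calculation the transition state is endo, and its reacting atoms form a ring of six atoms. The calculation gives a barrier that comes to 17.1 kcal/mol above the separated molecules, in electronic energy at ωB97M-V/def2-TZVP//B3LYP-D3(BJ)/def2-SVP in the gas phase. The blind forecast of 17.0 kcal/mol for the barrier in electronic energy above the separated molecules at ωB97M-V/def2-TZVP//B3LYP-D3(BJ)/def2-SVP in the gas phase turned out 0.1 kcal/mol too low, which counts as a hit.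

Zero-point energy comes in next, with a barrier that comes to 19.1 kcal/mol above the separated molecules, in electronic energy with zero-point energy at ωB97M-V/def2-TZVP//B3LYP-D3(BJ)/def2-SVP in the gas phase. The step on to enthalpy brings a barrier that comes to 18.2 kcal/mol above the separated molecules, in enthalpy at ωB97M-V/def2-TZVP//B3LYP-D3(BJ)/def2-SVP in the gas phase. The free energy of activation is the free-energy difference between the saddle point and its starting point, the quantity that enters a rate constant. The harmonic treatment yields a barrier that comes to 32.2 kcal/mol above the separated molecules, in free energy (harmonic, 1 atm) at ωB97M-V/def2-TZVP//B3LYP-D3(BJ)/def2-SVP in the gas phase. The treatment of the low modes then brings a barrier that comes to 33.3 kcal/mol above the separated molecules, in free energy (low modes after Grimme, 1 atm) at ωB97M-V/def2-TZVP//B3LYP-D3(BJ)/def2-SVP in the gas phase. A change of standard state gives a barrier that comes to 30.3 kcal/mol above the separated molecules, in free energy (harmonic, 1 M) at ωB97M-V/def2-TZVP//B3LYP-D3(BJ)/def2-SVP in the gas phase. With the low-mode treatment, the same standard state gives a barrier that comes to 31.4 kcal/mol above the separated molecules, in free energy (low modes after Grimme, 1 M) at ωB97M-V/def2-TZVP//B3LYP-D3(BJ)/def2-SVP in the gas phase.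

The count can also start from the complex of the two partners, the minimum at the reactant end of the path. From that minimum the calculation has a barrier that comes to 20.3 kcal/mol above the complex of the two partners, in electronic energy at ωB97M-V/def2-TZVP//B3LYP-D3(BJ)/def2-SVP in the gas phase. The same zero, with the low-mode treatment, carries a barrier that comes to 23.8 kcal/mol above the complex of the two partners, in free energy (low modes after Grimme, 1 atm) at ωB97M-V/def2-TZVP//B3LYP-D3(BJ)/def2-SVP in the gas phase.

The step leads to a reaction energy that comes to -36.3 kcal/mol between the separate, relaxed molecules of the two sides, in electronic energy at ωB97M-V/def2-TZVP//B3LYP-D3(BJ)/def2-SVP in the gas phase. The blind forecast of -29.0 kcal/mol for the reaction energy in electronic energy between the separate, relaxed molecules of the two sides at ωB97M-V/def2-TZVP//B3LYP-D3(BJ)/def2-SVP in the gas phase turned out 7.3 kcal/mol too high. The path shows a reaction energy that comes to -31.7 kcal/mol between the minima at the two ends of the path, in electronic energy at ωB97M-V/def2-TZVP//B3LYP-D3(BJ)/def2-SVP in the gas phase. The same path also shows a reaction energy that comes to -30.1 kcal/mol between the minima at the two ends of the path, in electronic energy at B3LYP-D3(BJ)/def2-SVP in the gas phase.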